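In `CC(C)(C)c1ccc([C:9](=[O:8])[SiH3:5])cc1>>CC(C)(C)c1ccc([C:9][O:8][SiH3:5])cc1`, the bond to be made is Si5-O8 and the bond to be broken is Si5-C9. As drawn, from left to right, this step is a 1,2-shift of silicon from carbon to oxygen in an acylsilane. The reactant, `CC(C)(C)c1ccc([C:9](=[O:8])[SiH3:5])cc1`, is a benzene ring with two substituents para to each other: a tert-butyl group and the acyl carbon C9. In this molecule C9 has three partners: a ring carbon, O8 through a double bond, and Si5. Si5 bears three hydrogens, and C9 is its one link to the rest of the molecule. O8 is terminal, with C9 as its single partner. In the product, `CC(C)(C)c1ccc([C:9][O:8][SiH3:5])cc1`, the heavy atoms run in a chain from the ring through C9 and O8 to Si5. O8 has two partners, C9 and Si5, and C9-O8 drops to a single bond. C9 is drawn with two bonds, to the ring carbon and to O8, with no hydrogen and no formal charge: it is a carbene centre. Barriers are told in electronic energy, at B3LYP-D3(BJ)/def2-SVP; the zero of every barrier is the reactant at its lowest located minimum; the geometries are those optimised in the gas phase, and a solvent model enters by single-point energies on them. In the gas phase this step's barrier is 34.7 kcal/mol; in a conductor-like polarizable continuum model of acetonitrile it is 35.4 kcal/mol, and the shift is +0.7 kcal/mol. Among the steps counted for the class, 105 in all, the barrier shifts by a median of +1.0 kcal/mol, in eight of ten steps by +0.2 kcal/mol to +1.7 kcal/mol; this step is one of the counted; it lies within that span. When a further step of the class is taken up, the barrier in the gas phase plus 1.0 kcal/mol serves as the estimate of the one in the conductor-like model of acetonitrile, the margin being 0.8 kcal/mol (so far does the span reach from its median); the margin is as wide as the shift scatters in the class and says nothing of a model's accuracy; the margin of this class is larger than half of its median shift (0.8 kcal/mol against 1.0 kcal/mol): in eight of ten counted steps the barrier shifts the same way, by +0.2 kcal/mol at one end and +1.7 kcal/mol at the other. Taking this step as the case, 34.7 kcal/mol plus 1.0 kcal/mol is 35.7 kcal/mol; computed in the conductor-like model of acetonitrile, the barrier is 35.4 kcal/mol, and that leaves 0.3 kcal/mol, inside the margin; without the 1.0 kcal/mol of the rule the gap is 0.7 kcal/mol.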